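Trust the drawing and nothing else yet. At the reactant end of the path stand two molecules, and the reaction as drawn joins them: `C[C:1](C)=[N+:9]=[N-:3].C[C:6]#[C:2]c1ncco1>>C[C:1]1(C)[N:9]=[N:3][C:6](C)=[C:2]1c1ncco1`.

Start with the diazo compound. C1 carries two methyl groups and is double-bonded to N9, and N9 is double-bonded to the terminal N3. N9 bears the formal positive charge, N3 the formal negative one. Now the alkyne. Its triple bond joins C6, which bears a methyl group, to C2, which bears the oxazole ring through that ring's carbon between nitrogen and oxygen.

The ring drawn on the right has five atoms. It runs from C1 through N9 and N3 to C6 and C2, and back to C1. Two bonds form: C1-C2 and N3-C6. C1-N9 drops to a single bond. C2-C6 is drawn triple on the left and double on the right. C6 keeps its methyl group, C2 keeps the oxazole ring, and C1 keeps both methyl groups, now as a ring carbon with four single bonds.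

The step drawn here, read from left to right, is a 1,3-dipolar cycloaddition of a diazo compound to an alkyne.

All of that comes from the drawing alone. Energies are another matter, and each claim from here on has to come with its number. The terms need fixing: unless the sentence names something else, read every energy as electronic energy at B3LYP-D3(BJ)/def2-SVP in the gas phase and every barrier as measured from the complex of the two partners. One further term: the bond orders are of Wiberg's kind, in the IAO basis. The path has a single stage.

How high is the barrier? The calculation finds a barrier of 13.3 kcal/mol at B3LYP-D3(BJ)/def2-SVP in the gas phase, in electronic energy, above the complex of the two partners. Beside it stands a barrier of 14.0 kcal/mol at ωB97M-V/def2-TZVP//B3LYP-D3(BJ)/def2-SVP in the gas phase, in electronic energy, above the complex of the two partners.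

Where does the transition state lie? The transition state comes at 34% of the stretch of the path in which the bonds change. What do C1-C2 and N3-C6 measure at that place? Once 34% of the stretch of the path in which the bonds change lies behind, the electronic energy at B3LYP-D3(BJ)/def2-SVP in the gas phase has come to 13.3 kcal/mol above the complex of the two partners; C1-C2 measures 2.35 Å (bond order 0.24), N3-C6 measures 2.30 Å (0.24). How far have the two forming bonds come, taken as a pair? The two forming bonds have made 23% of their change in bond order at the transition state, on average: by that measure (under 40% early, over 60% late) it is early; where it lies on the way, in per cent of the stretch, is another measure.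

The other side of the transition state gets the same scrutiny. What do C1-C2 and N3-C6 show on that side? Once 51% of the stretch of the path in which the bonds change lies behind, the electronic energy at B3LYP-D3(BJ)/def2-SVP in the gas phase has come to 9.3 kcal/mol above the complex of the two partners; C1-C2 measures 2.15 Å (bond order 0.47), N3-C6 measures 2.11 Å (0.45). And what do C1-C2 and N3-C6 show at the close of the stretch? Once 99% of that stretch lies behind, the energy has come to -39.1 kcal/mol; C1-C2 measures 1.62 Å (bond order 0.93), N3-C6 measures 1.52 Å (1.02). From the point at 99% of that stretch the energy has 14.1 kcal/mol yet to fall to the minimum at the product end of the path. Across the whole step stands a -53.2 kcal/mol reaction energy at B3LYP-D3(BJ)/def2-SVP in the gas phase, in electronic energy, between the minima at the two ends of the path.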